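Reading the groups off `[N-:7]=[N+:4]=[O:1].CCC/[CH:9]=[CH:6]/C>>CCC[C@@H:9]1[O:1][N:4]=[N:7][C@H:6]1C`: C9 of the alkene carries a propyl group, C6 carries a methyl group, and each also has one hydrogen. As drawn, from left to right, this step is a 1,3-dipolar cycloaddition of nitrous oxide to an alkene. Left side, two molecules. Nitrous oxide is an open chain of three atoms: O1 at one end, N4 in the middle with the positive formal charge, N7 at the other end with the negative one. The alkene is a six-carbon chain, drawn trans at C9-C6. Right side, one neutral molecule: a five-membered ring of O1, N4, N7, C6 and C9. New bonds: O1-C9 forms, and N7-C6 forms. No bond is lost outright, but C9-C6 drops to a single bond and O1-N4 drops to a single bond. O1 ends up on the propyl-bearing carbon, N7 on the methyl-bearing one. In the ring, N4 and N7 are joined by a double bond and carry no formal charge. C9 and C6 are both drawn as stereocentres. Both levels are run on one set of geometries, from B3LYP-D3(BJ)/def2-SVP; reaction energies are differences between the separate, relaxed molecules of the two sides; the energies are electronic, in the gas phase. For this step the calculation gives a reaction energy of -12.5 kcal/mol at M06-2X/def2-TZVP and of -14.6 kcal/mol at ωB97M-V/def2-TZVP: a shift of -2.1 kcal/mol. In this class, with 284 steps counted, shifts run from -2.9 kcal/mol to -1.8 kcal/mol in eight cases of ten, with a median of -2.3 kcal/mol; among those counted, this step lies inside that span. With a further step of this class in hand, take 2.3 kcal/mol off its reaction energy at M06-2X/def2-TZVP to estimate the one at ωB97M-V/def2-TZVP, usually to within 0.6 kcal/mol, as far as that span reaches from the median; it is the shift's spread that the margin measures: how near either level comes to the true value is another matter. On this step: -12.5 kcal/mol less 2.3 kcal/mol gives -14.8 kcal/mol; at ωB97M-V/def2-TZVP the calculation gives -14.6 kcal/mol; the two values lie 0.2 kcal/mol apart, inside the margin; without the median shift the two values lie 2.1 kcal/mol apart.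

How often such an estimate holds was counted on some computed cases of the class; for further cases it may hold less often.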